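The forecaster saw the two drawn structures, the list of bonds that change, and the method; it saw no energy, no distance and no bond order from the calculation. The reactant is `OCN=C(O)O`, written with labels as `O[C:8](O)=[N:9][CH2:6]O`. In it C6 carries a hydroxyl group and the hydrogen H6, and it is singly bonded to N9. N9 is doubly bonded to C8, and C8 bears two hydroxyl groups. The product is `[H]/[O+]=[C:8](\O)[NH:9][CH-:6]O`. In the step C6-H6 breaks and N9-H6 forms. As drawn, the product has a negative formal charge on C6 and a positive formal charge on one oxygen attached to C8. C6 and N9 are neighbours, so H6 moves from one atom to the adjacent one, and H6, C6 and N9 make up a ring of three atoms at the transition state.

The forecaster reasoned that a hydrogen bridging two adjacent atoms could be bound well to neither of them at once. It reasoned that the electrons of the breaking bond would have to reorganise through a cramped arrangement, and that such a shift should be costly in a neutral closed-shell molecule. The forecaster thought that the carbanion left on C6 would receive only weak support from the neighbouring hydroxyl oxygen. It reasoned that the product would carry separated charges with nothing around it to steady them, so that it should lie high above the reactant. From this the forecaster inferred that the barrier should be very large. It also inferred that the saddle point should lie toward the product side. The forecaster pictured a stretched bond from carbon to H6 there, and it expected the bond from nitrogen to H6 to be close to its final length.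

The geometry comes first. The path starts from a C6-H6 distance of 1.10 Å at the reactant end of the path. The optimised saddle point has a C6-H6 distance of 1.54 Å at the transition state. The forecast of 1.40 Å for C6-H6 came out 0.14 Å too short, which counts as a hit. For the other bond to H6, the same structure shows an N9-H6 distance of 1.11 Å, and the path ends at an N9-H6 distance of 1.02 Å at the product end of the path. On this second distance, the blind forecast of 1.25 Å for N9-H6 at the transition state came out 0.14 Å too long, which counts as a hit.

The next question is how far the electrons have moved when the saddle point is reached. For what follows, charges are IAO charges and bond orders are Wiberg bond orders in the IAO basis, at B3LYP-D3(BJ)/def2-SVP. The analysis assigns a bond order of 0.62 for N9-H6 at the transition state and a bond order of 0.25 for C6-H6. The two bonds from N9 to carbon, of which C8-N9 lies outside the ring, come with a bond order of 1.00 for C6-N9 and a bond order of 1.46 for C8-N9. In terms of progress, N9-H6 has covered 71% of the way to its product bond order, and C6-H6 has covered 73% of the way to its product bond order. In the mean, the two forming and breaking bonds have made 72% of their change in bond order on average. The same analysis yields a synchronicity of 0.99 at the transition state, and along the path the bonds change in one stage. As to the place of the saddle point on the path, the blind forecast that the transition state would be late holds: the saddle point is late.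

The charges on the three ring atoms can be followed from the start of the path. C6 begins with 0.08 e on C6 at the reactant end of the path and has -0.13 e on C6 at the transition state. H6 goes from 0.12 e on H6 at the reactant end of the path to 0.31 e on H6 at the transition state. N9 goes from -0.42 e on N9 at the reactant end of the path to -0.37 e on N9 at the transition state.

The energies remain. Here the level is ωB97M-V/def2-TZVP//B3LYP-D3(BJ)/def2-SVP in the gas phase and the energies are given in electronic energy, unless something else is named; a barrier is counted from the minimum at the reactant end of the path. The calculation finds a 63.7 kcal/mol reaction energy in electronic energy between the minima at the two ends of the path at ωB97M-V/def2-TZVP//B3LYP-D3(BJ)/def2-SVP in the gas phase. The climb to the saddle point comes out as a 94.6 kcal/mol barrier in electronic energy above the minimum at the reactant end of the path at ωB97M-V/def2-TZVP//B3LYP-D3(BJ)/def2-SVP in the gas phase. The blind forecast of 65.0 kcal/mol for the barrier in electronic energy above the minimum at the reactant end of the path at ωB97M-V/def2-TZVP//B3LYP-D3(BJ)/def2-SVP in the gas phase came out 29.6 kcal/mol too low.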